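A: First glance at the structures: `C[SiH2:5][CH2:9][C@H:7](c1cccc(C(F)(F)F)c1)[F:2]>>C[SiH2:5][F:2].FC(F)(F)c1cccc([CH:7]=[CH2:9])c1`. The forecaster thought of a single event joining Si5, C9, C7 and F2. As drawn, from left to right, this step is a four-centre beta-elimination of a 2-substituted ethylsilane.

B: What was supposed to pay for it?

A: The forecaster reasoned that the very strong silicon-fluorine bond would more than pay for the two bonds lost once the new pi bond was counted. The step should therefore release energy.

B: And what would make it hard all the same?

A: The forecaster thought that closing a small ring with a second-row atom would cost energy. It also argued that the carbon-fluorine bond would have to be largely broken along the way. C7 was expected to turn cationic. Si5 should help that charge; the trifluoromethyl group on the aryl ring should work against it. The forecaster inferred a figure for the barrier from those costs.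

B: Could the geometry be pictured from the drawing alone?

A: The forecaster pictured the fluorine bridging Si5 and C7, and it expected both distances to be stretched to about the same value. The release of energy would pull the transition state toward the reactant side. The forecaster reasoned that the strong carbon-fluorine bond would keep it close to the centre, and it concluded that the transition state would be central.

B: Then to the calculation. What is the convention for its energies?

A: The setting, unless another is named: electronic energy, ωB97X-D/def2-SVP//B3LYP-D3(BJ)/def2-SVP, the gas phase, with a barrier measured from the reactant at its lowest located minimum.

B: How far apart are the two sides?

A: The calculation arrives at a reaction energy of -8.2 kcal/mol in electronic energy between the separate, relaxed molecules of the two sides at ωB97X-D/def2-SVP//B3LYP-D3(BJ)/def2-SVP in the gas phase.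

B: And the climb to the saddle point?

A: On the geometries optimised at B3LYP-D3(BJ)/def2-SVP, the saddle point's and those of the minima on both sides, the barrier in electronic energy above the reactant at its lowest located minimum in the gas phase comes to 34.4 kcal/mol at B3LYP-D3(BJ)/def2-SVP, 38.7 kcal/mol at M06-2X/6-31G(d), 37.0 kcal/mol at PBE0-D3(BJ)/def2-SVP, 33.7 kcal/mol at ωB97M-V/def2-TZVP and 39.0 kcal/mol at ωB97X-D/def2-SVP. The blind forecast of 38.0 kcal/mol for the barrier in electronic energy above the reactant at its lowest located minimum at ωB97X-D/def2-SVP//B3LYP-D3(BJ)/def2-SVP in the gas phase lies 1.0 kcal/mol under the calculated value and counts as a hit.

B: Does a continuum medium move that climb?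

A: Going from the gas phase to the SMD (solvation model based on density) continuum model of toluene at B3LYP-D3(BJ)/def2-SVP, in electronic energy, lowers the barrier, counted from the reactant at its lowest located minimum, by 1.3 kcal/mol. Going from the gas phase to the SMD (solvation model based on density) continuum model of acetonitrile at B3LYP-D3(BJ)/def2-SVP, in electronic energy, lowers the barrier, counted from the reactant at its lowest located minimum, by 2.9 kcal/mol.

B: Now the geometry. Take the carbon-fluorine bond.

A: The optimised structures have C7-F2 at 1.39 Å at the reactant end of the path and C7-F2 at 1.88 Å at the transition state. The forecast of 1.95 Å for C7-F2 is 0.07 Å longer than the calculated value and counts as a hit.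

B: What about the bond that the fluorine is making to silicon?

A: The path ends with Si5-F2 at 1.64 Å at the product end of the path, and the saddle point has Si5-F2 at 1.90 Å at the transition state. The forecast of 1.95 Å for Si5-F2 is 0.05 Å longer than the calculated value and counts as a hit.

B: That leaves the bond from silicon to carbon.

A: Along the path it runs from Si5-C9 at 1.91 Å at the reactant end of the path to Si5-C9 at 2.09 Å at the transition state.

B: How far has each bond come at the saddle point?

A: The charges are IAO charges and the bond orders are of Wiberg's kind, in the IAO basis, at B3LYP-D3(BJ)/def2-SVP. The saddle point carries a C7-F2 bond order of 0.33 at the transition state and an Si5-C9 bond order of 0.56. C7-F2 has covered 62% of the way to its product bond order; Si5-F2 has covered 51% of the way to its product bond order; Si5-C9 has covered 37% of the way to its product bond order. C7-F2 is further along than Si5-C9 at the transition state.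

B: And the link between the two carbons?

A: The same structure has a C9-C7 bond order of 1.28 at the transition state.

B: How even is the change across the whole step?

A: The three forming and breaking bonds have made 50% of their change in bond order on average, and the structure shows a synchronicity of 0.87 at the transition state.

B: So what does the transition state look like?

A: The path runs in one stage. The blind forecast that the transition state would be central holds: this is a central transition state. With the geometries unchanged, a better level, ωB97M-V/def2-TZVP, gives this step a reaction energy of -16.1 kcal/mol.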